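Two bonds have to break in `CO[C:5]1=[C:2](C(C)(C)C)[CH2:3][C:6](=O)[O:1][CH2:9]1>>CO[C:5]([C:2](C(C)(C)C)=[CH2:3])=[CH2:9].O=[C:6]=[O:1]`: C3-C6 breaks and C9-O1 breaks. No pair of atoms that stands apart in the reactant ends up bonded, so nothing has to be made between separate atoms; everything else is a change of bond order among atoms that are already joined. The reactant `CO[C:5]1=[C:2](C(C)(C)C)[CH2:3][C:6](=O)[O:1][CH2:9]1` is a six-membered ring, and walking round it from the ring oxygen gives O1, C6, C3, C2, C5, C9 and back to O1. C6 is the carbonyl carbon and bears a second oxygen outside the ring. C3 and C9 are the two methylene carbons: C3 stands between C2 and C6, and C9 stands between C5 and O1. C2 and C5 share the one carbon-carbon double bond of the ring; C2 carries the tert-butyl group and C5 the methoxy group. Each of the two bonds that break has a methylene carbon at one end and an atom of the small fragment at the other. That small fragment holds C6 and its two oxygens, and it leaves as carbon dioxide, `O=[C:6]=[O:1]`. At C6, O1-C6 rises to a double bond, next to the carbonyl bond already there. The remaining chain of four carbons, C3, C2, C5 and C9, leaves as the diene `[CH2:9]=[C:5](OC)[C:2](=[CH2:3])C(C)(C)C`. In that chain, C3-C2 rises to a double bond and C5-C9 rises to a double bond, while C2-C5 drops to a single bond. All six bonds of the ring thus appear among the changes: two break and four alter their order. The double bond at the centre of the chain gives way to two double bonds at its ends, each ending in a methylene carbon. No bond to the tert-butyl group or the methoxy group changes. How high is the barrier to this fragmentation?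

Energies are electronic, at B3LYP-D3(BJ)/def2-SVP; the barrier is counted from the minimum at the reactant end of the path; each number in a solvent rests on single points at the gas-phase geometries and is set against the gas phase; 0.5 kcal/mol or less counts as about the same. The calculation gives the step a barrier of 36.2 kcal/mol in the gas phase. Acetonitrile lowers the barrier by 3.0 kcal/mol in the conductor-like model and lowers it by 2.1 kcal/mol in SMD. Toluene lowers the barrier by 1.5 kcal/mol in the conductor-like model and lowers it by 0.7 kcal/mol in SMD. In the conductor-like model the barrier comes out 1.5 kcal/mol lower in acetonitrile than in toluene. Charges are IAO charges. The labelled atoms are the six ring atoms of the reactant as drawn, O1, C2, C3, C5, C6 and C9, and the bonds that change at them are C3-C6, C9-O1, C3-C2, C5-C9, O1-C6 and C2-C5. At the transition state the labelled atoms bear 0.27 e more charge, signs aside, than at the reactant end of the path. Of every 100 steps computed alike whose labelled atoms bear over 0.10 e more charge, signs aside, at the transition state, acetonitrile in the conductor-like model lowers the barrier in 62, leaves it about the same in 21 and raises it in 17: this step is one of the 62 with the lower barrier; in SMD acetonitrile lowers this step's barrier.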